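As drawn, the step is `C=[C:5]([NH:3]C)[C@@:9](N)(O)[C:7]#N>>C=[C:5]=[C:9](N)O.C[NH:3][C:7]#N`. What changes in this step is this: a carbon-nitrogen bond forms, a carbon-carbon bond breaks, a carbon-nitrogen bond breaks and a carbon-carbon single bond becomes a double bond; the class of this step holds steps that start from one molecule, taken from two public data sets and computed anew, that share one pattern of such changes with it. In the steps of one class the same bonds change and the same ones share an atom; the members have at most 10 non-hydrogen atoms.

C5 and C9 are bonded neighbours, and each carries heteroatoms. C5 is an alkene carbon: it holds a double bond to a terminal methylene group, a single bond to N3 of a methylamino group and a single bond to C9. N3 bears one hydrogen and a methyl group besides C5. C9 is a saturated stereocentre with four different substituents: C5, an amino group, a hydroxyl group and the cyano group, attached through its carbon C7. One molecule enters the step and two leave it. The N3-C7 bond forms between the substituents of the two neighbouring carbons. The C9-C7 bond breaks, the N3-C5 bond breaks, and C9-C5 rises to a double bond. At the saddle point the reacting atoms N3, C5, C9 and C7 form a ring of four atoms. One product is `C=[C:5]=[C:9](N)O`, an allene in which C5 is double-bonded to both carbon neighbours. The other is `C[NH:3][C:7]#N`, methylcyanamide, in which N3 bears the cyano carbon C7.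

Both barriers count from the minimum at the reactant end of the path, at B3LYP-D3(BJ)/def2-SVP in the gas phase, with geometries and harmonic frequencies of that level; in this class one molecule passes through the saddle point. The zero-point energy is the vibrational energy left at absolute zero; the saddle point's share less the starting point's is added to the electronic barrier. In electronic energy the barrier is 86.0 kcal/mol, with zero-point energy 82.8 kcal/mol: this step's correction comes to -3.2 kcal/mol. In the 387 steps counted for this class the median correction is -2.6 kcal/mol, four in five from -3.4 kcal/mol to -1.6 kcal/mol; this step's correction lies inside that range. With 2.6 kcal/mol taken off, the electronic barrier met the barrier with zero-point energy within 1.0 kcal/mol in at least four of five counted steps; the same serves for a further step of the class. What the median correction gives here, 83.4 kcal/mol, misses the computed 82.8 kcal/mol by 0.6 kcal/mol: inside the margin.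

How often such an estimate holds was counted on some computed cases of the class; for further cases it may hold less often.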